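On the page: `c1(-n2cnc(CNC[C:5]#[CH:2])c2)cc(NC(NCC)=S)ncn1.C1CCC([N:3]=[N+:7]=[N-:1])CC1>>c1(ncn(c1)-c1ncnc(c1)NC(NCC)=S)CNC[c:5]1[n:1][n:7][n:3]([cH:2]1)C1CCCCC1`. The substrate carries a terminal alkyne: C5 is triple-bonded to C2, C2 bears the hydrogen, and C5 is joined to a methylene group on a secondary amine. Further out on that molecule stand an imidazole ring, a pyrimidine ring and an ethyl thiourea. The cyclohexyl azide has three nitrogens in a row: N3 on the cyclohexyl ring, N7 in the middle and N1 at the tip. The drawn change joins C2 to N3 and C5 to N1. The product carries a new five-membered ring of three nitrogens and two carbons.

This is a cycloaddition of an azide to a terminal alkyne that gives the 1,4-triazole.

The forecaster saw the drawings, the changing bonds, the method and what was asked, and no number. The forecaster reasoned that neither partner would get much electronic help, and it expected a barrier close to that of the parent reaction. It thought the main cost would be bending the azide and the alkyne out of line. The forecaster judged that early bonding would repay this only in part, so it expected both forming bonds to stay long. In the gas phase, the partners should be held together by dispersion and by contacts with the heteroaromatic and thiourea parts of the substrate. The forecaster reasoned that part of this hold would be lost at the transition state, so it expected the barrier to sit above the value for separated molecules. The forecaster expected a small difference between the new bonds. It reasoned that the unsubstituted carbon C2 could approach N3 with ease despite the cyclohexyl group. The forecaster thought N3 would carry the largest share of the azide's nucleophilic character, so it expected C2-N3 to be the shorter bond. It expected the bond from the substituted carbon C5 to N1 to be the longer one.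

Now to the calculation. Gas-phase electronic energy is meant, measured from the partners' complex. The neural network potential OrbMol v2 produced the coordinates and energies. The potential stands in for ωB97M-V/def2-TZVPD. Geometries and energies both include a correction from a small network taught on related steps at the potential's target DFT level.

For this pair, the calculation arrives at a barrier that comes to 27.2 kcal/mol. The blind forecast of 24.0 kcal/mol for the barrier lies 3.2 kcal/mol under the calculated value. For the whole step, the product side comes in with a reaction energy of -70.6 kcal/mol between the two end minima. One arrangement and conformer of the partners was followed, and a lower one may exist.

Next, the bonds themselves. Bond orders (Wiberg) and charges were computed with GFN2-xTB. The alkyne unit shows C2-C5 with a bond order of 2.58 in the transition structure. The azide unit has N3-N7 with a bond order of 1.47 and N7-N1 with a bond order of 2.07. The new bonds carry C2-N3 with a bond order of 0.26 and C5-N1 with a bond order of 0.27. Between the partners, the substrate has given up electron density at the saddle point, and the cyclohexyl azide has taken up electron density at the saddle point.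

The finished ring shows a C2-N3 length of 1.35 Å at the end of the path and C5-N1 measuring 1.36 Å at the path's end. Set beside those, the reacting pair has C2-N3 of length 2.15 Å in the transition state. The guess of 2.08 Å for C2-N3 is 0.07 Å shorter than the calculated value. The other new bond shows a C5-N1 distance of 2.13 Å at the transition state. The guess of 2.22 Å for C5-N1 is 0.09 Å longer than the calculated value.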